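`CCOC(=O)c1ccc[c:2](-[c:3]2[n:9][o:1][c:4](=O)[o:6]2)c1`

Notes to self on this step. Start with what sits where. C3 is a ring carbon that carries the aryl group through C2, and its ring neighbours are N9 and O6. N9 is tied to O1, O1 is tied to C4, and C4 is tied to O6. The ring has five atoms. C4 also bears a carbonyl oxygen, and the ethyl ester group stands on the aryl ring, meta to C2.

The reaction as drawn: `CCOC(=O)c1ccc[c:2](-[c:3]2[n:9][o:1][c:4](=O)[o:6]2)c1>>CCOC(=O)c1ccc[c:2]([N:9]=[C:3]=[O:6])c1.O=[C:4]=[O:1]`. The step drawn here, read from left to right, is a loss of carbon dioxide from a dioxazolone to an isocyanate (the Lossen type).

Reading the drawing bond by bond: C2-C3 breaks, N9-O1 breaks, C4-O6 breaks and C2-N9 forms. C3-O6 rises to a double bond, and O1-C4 rises to a double bond. The aryl group ends up on N9, and C4 leaves with O1 and its carbonyl oxygen.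

The forecaster reasoned that the barrier comes mostly from breaking the nitrogen-oxygen and ring carbon-oxygen bonds before the new carbon-nitrogen bond and the cumulated double bonds are well formed. It thought the aryl shift would be demanding, with C2 bridging C3 and N9 during the fragmentation. It expected the meta ester group to raise the barrier slightly by reducing the migrating ability of the aryl carbon. The forecaster expected a downhill reaction because it pictured a weak nitrogen-oxygen single bond in the ring and very strong double bonds in carbon dioxide and the isocyanate.

Now the energies. The level is ωB97M-V/def2-TZVP//B3LYP-D3(BJ)/def2-SVP in the gas phase and the energies are given in electronic energy, unless something else is named; a barrier is counted from the reactant at its lowest located minimum. The saddle point carries a 45.0 kcal/mol barrier in electronic energy above the reactant at its lowest located minimum at ωB97M-V/def2-TZVP//B3LYP-D3(BJ)/def2-SVP in the gas phase. The blind forecast of 38.0 kcal/mol for the barrier in electronic energy above the reactant at its lowest located minimum at ωB97M-V/def2-TZVP//B3LYP-D3(BJ)/def2-SVP in the gas phase came out 7.0 kcal/mol too low.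

What about other levels on the same structures? On the geometries optimised at B3LYP-D3(BJ)/def2-SVP, the saddle point's and those of the minima on both sides, the barrier in electronic energy above the reactant at its lowest located minimum in the gas phase comes to 42.3 kcal/mol at B3LYP-D3(BJ)/def2-SVP, 47.2 kcal/mol at M06-2X/6-311+G(d,p), 49.8 kcal/mol at M06-2X/def2-TZVP, 49.8 kcal/mol at PBE0-D3(BJ)/def2-SVP and 45.0 kcal/mol at ωB97M-V/def2-TZVP.

Now the shifts against the level of the geometries. In electronic energy in the gas phase, the change from B3LYP-D3(BJ)/def2-SVP to M06-2X/6-311+G(d,p)//B3LYP-D3(BJ)/def2-SVP raises the barrier, counted from the reactant at its lowest located minimum, by 4.9 kcal/mol. Going on, in electronic energy in the gas phase, the change from B3LYP-D3(BJ)/def2-SVP to M06-2X/def2-TZVP//B3LYP-D3(BJ)/def2-SVP raises the barrier, counted from the reactant at its lowest located minimum, by 7.5 kcal/mol. And in electronic energy in the gas phase, the change from B3LYP-D3(BJ)/def2-SVP to PBE0-D3(BJ)/def2-SVP//B3LYP-D3(BJ)/def2-SVP raises the barrier, counted from the reactant at its lowest located minimum, by 7.5 kcal/mol.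

Solvent models come in now. Going from the gas phase to a conductor-like polarizable continuum model of acetonitrile at B3LYP-D3(BJ)/def2-SVP, in electronic energy, moves the barrier, counted from the reactant at its lowest located minimum, by 0.5 kcal/mol, which counts as about the same, and going from the gas phase to the SMD (solvation model based on density) continuum model of acetonitrile at B3LYP-D3(BJ)/def2-SVP, in electronic energy, moves the barrier, counted from the reactant at its lowest located minimum, by 0.7 kcal/mol, which counts as about the same. Now the other solvent. Going from the gas phase to a conductor-like polarizable continuum model of toluene at B3LYP-D3(BJ)/def2-SVP, in electronic energy, moves the barrier, counted from the reactant at its lowest located minimum, by 0.3 kcal/mol, which counts as about the same, and going from the gas phase to the SMD (solvation model based on density) continuum model of toluene at B3LYP-D3(BJ)/def2-SVP, in electronic energy, moves the barrier, counted from the reactant at its lowest located minimum, by 0.2 kcal/mol, which counts as about the same.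

Where does the step lead? The step has a reaction energy in electronic energy between the minima at the two ends of the path at ωB97M-V/def2-TZVP//B3LYP-D3(BJ)/def2-SVP in the gas phase that comes to -41.0 kcal/mol. The calculation adds a reaction energy in electronic energy between the minima at the two ends of the path at B3LYP-D3(BJ)/def2-SVP in the gas phase that comes to -46.1 kcal/mol. Separation brings a reaction energy in electronic energy between the separate, relaxed molecules of the two sides at ωB97M-V/def2-TZVP//B3LYP-D3(BJ)/def2-SVP in the gas phase that comes to -38.1 kcal/mol. The blind forecast of -45.0 kcal/mol for the reaction energy in electronic energy between the separate, relaxed molecules of the two sides at ωB97M-V/def2-TZVP//B3LYP-D3(BJ)/def2-SVP in the gas phase came out 6.9 kcal/mol too low.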